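The bonds to make and break, named by their atom labels, stand in the drawn reaction: `[CH:4]#[N+:5][S-:6].CC[C:7](C=O)=[CH2:9]>>CC[C@@:7]1(C=O)[S:6][N:5]=[CH:4][CH2:9]1`. As drawn, from left to right, this step is a 1,3-dipolar cycloaddition of a nitrile sulfide to an alkene. Two bonds have to be made, C4-C9 and S6-C7, and none has to be broken outright. The nitrile sulfide is a three-atom chain: C4 carries one hydrogen and a triple bond to N5, and N5 carries S6, with a formal positive charge on N5 and a formal negative charge on S6. The alkene has a terminal methylene, C9, double-bonded to C7, and C7 bears an ethyl group and an aldehyde group. C9-C7 drops to a single bond. C4-N5 goes from triple to double. The product is a five-membered ring of C4, C9, C7, S6 and N5, drawn with no formal charges. C7 is a stereocentre there, drawn as one configuration. The structures are the gas-phase ones throughout, and a solvent model is laid on them in single-point calculations; the level is B3LYP-D3(BJ)/def2-SVP throughout, and the kind of energy is electronic; barriers are heights above the separated molecules. This step's barrier stands at 2.2 kcal/mol in the gas phase and at 3.0 kcal/mol in a conductor-like polarizable continuum model of toluene; that makes a shift of +0.8 kcal/mol. With 570 steps of this class counted, the shifts centre on a median of +1.4 kcal/mol, with eight of ten inside +0.9 kcal/mol to +2.3 kcal/mol; this step, itself counted, lies below that span. As for a further step of this class, the barrier in the gas phase plus 1.4 kcal/mol serves as the estimate of the one in the conductor-like model of toluene; the margin that goes with the estimate is 0.9 kcal/mol (so far does the span reach from its median); the margin is on the shift alone, not on how true the continuum model is; more than half of the median shift is margin here (0.9 kcal/mol of 1.4 kcal/mol): the direction carries to a further step, the size much less so. With this step's own numbers the rule reads 2.2 kcal/mol plus 1.4 kcal/mol, or 3.6 kcal/mol; computed in the conductor-like model of toluene, the barrier is 3.0 kcal/mol, so that 0.6 kcal/mol lies between the two, inside the margin; had nothing been added, 0.8 kcal/mol would lie between the two; the margin goes by the span's longer side, so a step past the end that lies nearer the median may still be inside it.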